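What sits on the reacting atoms can be read off the structures as drawn: `[cH:9]1[cH:7][cH:11][n:3][n:5][cH:2]1.CC/[CH:1]=[CH:10]/C>>CC[C@@H:1]1[C@H:2]2[CH:9]=[CH:7][C@H:11]([N:3]=[N:5]2)[C@H:10]1C`. The azine, `[cH:9]1[cH:7][cH:11][n:3][n:5][cH:2]1`, is pyridazine, a six-membered ring of four carbons and two adjacent nitrogens; going round it, the atoms run C2, C9, C7, C11, N3, N5. The ring carbons that react are C2 and C11. Each carries one hydrogen and no other group, and each is bonded directly to a ring nitrogen: C2 to N5 and C11 to N3. Their carbon neighbours, C9 and C7, each carry one hydrogen as well. The alkene, `CC/[CH:1]=[CH:10]/C`, is an open chain of five carbons, drawn trans. C1 carries an ethyl group and one hydrogen; C10 carries a methyl group and one hydrogen. On the azine side, the two reacting carbons are alike in what they bear; on the alkene side, they differ.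

As drawn, from left to right, this step is a Diels-Alder reaction of an azine with an alkene.

Two bonds form in this step, C11-C10 and C2-C1, and each joins a ring carbon to an alkene carbon. The pairing as drawn places the ethyl-bearing C1 on C2, next to N5, and the methyl-bearing C10 on C11, next to N3. No bond breaks in this step as drawn. C10-C1 drops to a single bond. Within the former ring, C11-N3 drops to a single bond and N5-C2 drops to a single bond. C7-C11 drops to a single bond, and C9-C2 drops to a single bond. C9-C7 rises to a double bond, and N3-N5 rises to a double bond.

The product, `CC[C@@H:1]1[C@H:2]2[CH:9]=[CH:7][C@H:11]([N:3]=[N:5]2)[C@H:10]1C`, is bicyclic. C2 and C11 are its bridgeheads, each still carrying its hydrogen, and three two-atom bridges join them. One bridge is C9 and C7, joined by a carbon-carbon double bond. A second is N5 and N3, joined by a nitrogen-nitrogen double bond. The third is C1 and C10, joined by a single bond and bearing the ethyl and methyl groups. Every atom of both starting molecules stands in this product, the two nitrogens included.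

Counted from the complex of the two partners, the energies are electronic, at B3LYP-D3(BJ)/def2-SVP in the gas phase; how far a bond has come is measured by the share made of its change in Wiberg bond order from end to end of the path.

29.4 kcal/mol is the barrier, -2.4 kcal/mol the reaction energy.

At the saddle point C11-C10 measures 2.13 Å (bond order 0.42) and C2-C1 measures 2.12 Å (bond order 0.43).

At the saddle point the two forming bonds have come 45% of their way on the mean; its class, 422 steps computed alike, has a median of 42%, with eight of ten from 39% to 45%: this step lies at the upper edge of that span, within a point of its end.

Cut in two at their median reaction energy, -5.7 kcal/mol, these steps part so: the more downhill half has its saddle points at a median of 41%, the other half at 44%: in this class the bonds have come less far at the saddle points of the more downhill steps; this step is of the less downhill half.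

Over 167 classes computed alike the classes' saddle points lie at a median of 26% in the most downhill third of the classes, by their median reaction energies (-107.9 kcal/mol to -35.0 kcal/mol), of 39% in the middle third and of 51% in the third at the uphill end (-7.8 kcal/mol to +38.4 kcal/mol); this step's class, at -5.7 kcal/mol, stands in the last third; for related steps textbooks know this direction, the more downhill the earlier the saddle point, as the Hammond postulate.

Eight of ten or more of the steps of this step's class keep within 3 points of its median; allow for as much on a next step of the class; less far the more downhill that next step is. B3LYP-D3(BJ)/def2-SVP puts this step's reaction energy too high: on the same geometries ωB97M-V/def2-TZVP gives -8.5 kcal/mol. At ωB97M-V/def2-TZVP the median reaction energy for this step's class would be about -12 kcal/mol in place of -5.7 kcal/mol.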